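What happens along the path when this sulfine adds to this fluorinated alkyne?

Let us take it slowly, starting from the drawing: `C[C:2](C)=[S+:6][O-:5].FC[C:8]#[CH:1]>>C[C:2]1(C)[S:6][O:5][C:8](CF)=[CH:1]1`. On the left, C2 carries two methyl groups and is double-bonded to S6. It has no hydrogen. S6 is joined to O5, and the drawing gives S6 a formal positive charge and O5 a formal negative one. In the alkyne, the two carbons of the triple bond have different neighbours. C1 is the terminal carbon and carries a hydrogen, while C8 carries the fluoromethyl group, with the fluorine on the carbon next to C8.

The step drawn here, read from left to right, is a 1,3-dipolar cycloaddition of a sulfine (a thiocarbonyl oxide) to an alkyne.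

Now read off what the drawing demands. Two bonds form: C2-C1 joins the carbon with the two methyl groups to the terminal alkyne carbon, and O5-C8 joins the oxygen to the carbon with the fluoromethyl group. C2-S6 drops to a single bond, and C1-C8, a triple bond on the left, is a double bond on the right.

The product `C[C:2]1(C)[CH:1]=[C:8](CF)[O:5][S:6]1` holds a five-membered ring and carries no formal charges. Going round that ring, the atoms are C2, S6, O5, C8 and C1. C2 keeps both methyl groups, C1 keeps its hydrogen, and C8 keeps the fluoromethyl group.

We need two conventions for the path. Unless something else is named, barriers are counted from the complex of the two partners and given in electronic energy, in the gas phase, at B3LYP-D3(BJ)/def2-SVP. Also, by bond order is meant the Wiberg bond order in the IAO basis.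

Take the pairs C2 with C1 and O5 with C8, and keep them in view. At 24% of the stretch of the path in which the bonds change, the electronic energy at B3LYP-D3(BJ)/def2-SVP in the gas phase is 16.9 kcal/mol above the complex of the two partners, with C2-C1 at 2.30 Å (bond order 0.21), O5-C8 at 2.34 Å (0.15).

Where does the transition state lie? The transition state is reached at 36% of the stretch of the path in which the bonds change.

How high is it? The calculation gives a barrier of 18.7 kcal/mol above the complex of the two partners, in electronic energy at B3LYP-D3(BJ)/def2-SVP in the gas phase. Beside that stands a barrier of 26.0 kcal/mol above the complex of the two partners, in electronic energy at ωB97M-V/def2-TZVP//B3LYP-D3(BJ)/def2-SVP in the gas phase.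

How far have the two forming bonds come at the transition state? The two forming bonds have made 31% of their change in bond order at the transition state, on average: by that measure (under 40% early, over 60% late) it is early; where it lies on the way, in per cent of the stretch, is another measure.

Along the path the bonds change in one stage.

Now back to the same pairs, C2 with C1 and O5 with C8. At 98% of the stretch of the path in which the bonds change, the electronic energy at B3LYP-D3(BJ)/def2-SVP in the gas phase is 35.6 kcal/mol below the complex of the two partners, with C2-C1 at 1.57 Å (bond order 0.97), O5-C8 at 1.44 Å (0.98). From the point at 98% of that stretch the energy has 18.6 kcal/mol yet to fall to the minimum at the product end of the path. Overall, the step has a -54.2 kcal/mol reaction energy between the minima at the two ends of the path, in electronic energy at B3LYP-D3(BJ)/def2-SVP in the gas phase. A basis as small as def2-SVP describes oxidised sulfur poorly. This step's reaction energy is better taken from ωB97M-V/def2-TZVP, which on the same geometries gives -45.1 kcal/mol.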